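When the phthalimide oxyl meets this substrate, what changes and how high does the barrier lie?

Let us begin with the drawn structures, and take them slowly: `c1([C@H:3](/[N:6]=C(\S)Nc2cc(ccc2)Cl)C(N)=O)c(Cl)cccc1Cl.[N:1]1(C(c2c(C1=O)cccc2)=O)[O:8]>>c1([C:3](/[N:6]=C(\S)Nc2cc(ccc2)Cl)C(N)=O)c(Cl)cccc1Cl.c1c2c(ccc1)C(=O)[N:1]([OH:8])C2=O`. On the left, C3 of the substrate carries H3, an amide group, a dichlorophenyl ring and N6. In the phthalimide oxyl, O8 sits on N1, and N1 stands between the two carbonyl groups of the imide. On the right, the former H3 sits on O8, and C3 carries no hydrogen. So H3-O8 forms and C3-H3 breaks.

Read left to right, the step is a hydrogen atom transfer to the phthalimide N-oxyl radical.

Now see how far the structures alone can take you. The forecaster was given the drawings, the bonds that change, the method and what was asked, but no number. The forecaster reasoned that the new oxygen-hydrogen bond should be fairly strong, since the two carbonyl groups would destabilise the radical. The forecaster expected the neighbours of C3 to weaken C3-H3. It reasoned that the amide carbonyl and N6 would stabilise the carbon radical, and that the twisted aryl ring would add less than usual. The forecaster expected the step to be exothermic. It thought that polar effects between the electrophilic oxyl and C3 should help the transition state somewhat. Planarising C3 should cost some reorganisation, and the delocalisation should be only partly developed at the transition state. The forecaster assumed that the dichlorophenyl ring would push the barrier back up. For the geometry, the forecaster reasoned that the transition state should be slightly early. It expected C3-H3 and H3-O8 to be nearly equal there.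

Now for the calculation itself. Behind both geometries and energies stands OrbMol v2, which is a neural network potential. The potential stands in for ωB97M-V/def2-TZVPD. A small network taught on like steps at the potential's target DFT level adjusted the electronic energies and left the geometries unchanged. In what follows, gas-phase free energy (Grimme's treatment of low modes, 298 K, 1 atm) is meant, counted from the two partners' complex.

Across the step, the calculation places an energy of reaction of -0.9 kcal/mol from the first minimum to the last, with the products together as one complex. The height of the step comes out as a barrier of 18.4 kcal/mol. The blind forecast of 13.0 kcal/mol for the barrier proved 5.4 kcal/mol too low. Just one starting arrangement and conformer of the partners was followed.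

Next, look at the atoms around the hydrogen. On the substrate side, the optimised structures have a C3-N6 length of 1.44 Å at the path's start, C3-N6 measuring 1.38 Å at the saddle point and C3-N6 measuring 1.33 Å at the product end. On the oxyl side, the same three pictures give an N1-O8 distance of 1.25 Å at the reactant end, N1-O8 measuring 1.32 Å at the saddle and N1-O8 measuring 1.36 Å at the path's end.

Now the hydrogen itself, beginning on the oxygen side. The product has H3-O8 at 0.97 Å at the product end, and the saddle point has H3-O8 of length 1.26 Å at the transition state. The guess of 1.25 Å for H3-O8 came out 0.01 Å too short.

On the carbon side, the reactant has C3-H3 at 1.10 Å at the start of the path, and the saddle point has a C3-H3 separation of 1.33 Å at the transition state. The guess of 1.27 Å for C3-H3 ended up 0.06 Å too short. The correction enters the electronic energy only, and the thermal terms are the potential's own.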